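Two carbon ends have to meet in `Fc1cccc([C:8]#[N+:9][CH-:6][C:7](C(F)(F)F)=[CH2:4])c1>>Fc1cccc([C:8]2=[N:9][CH:6]=[C:7](C(F)(F)F)[CH2:4]2)c1`: C8 and C4, and C8-C4 is the new bond. No bond comes apart completely in the drawing. The rest is a reshuffle: C8-N9 goes from triple to double, C7-C4 drops to a single bond and C6-C7 rises to a double bond. In the reactant N9 carries the formal plus charge and C6 the formal minus charge, and the product carries neither. C7 keeps the trifluoromethyl group and C8 keeps the fluorinated benzene ring. The product holds a five-membered ring. As drawn, from left to right, this step is a 1,5-electrocyclisation of a C-vinyl nitrile ylide.

Anyone planning to run this wants three things from the calculation. How high is the climb to the saddle point? How far does that figure move when the same structures go through other methods? And what happens to it in a solvent continuum?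

To keep the figures straight, the level is ωB97M-V/def2-TZVP//B3LYP-D3(BJ)/def2-SVP in the gas phase, the energies are given in electronic energy and a barrier is counted from the reactant at its lowest located minimum, unless something else is named. The step needs a 9.3 kcal/mol barrier above the reactant at its lowest located minimum, in electronic energy at ωB97M-V/def2-TZVP//B3LYP-D3(BJ)/def2-SVP in the gas phase.

Now the question of method, where the structures stay put and the energy recipe changes. Side by side, one set of structures, the saddle point and the minima on both sides as optimised at B3LYP-D3(BJ)/def2-SVP, gives a barrier in electronic energy above the reactant at its lowest located minimum in the gas phase of 12.7 kcal/mol at B3LYP-D3(BJ)/def2-SVP, 11.5 kcal/mol at B3LYP-D3(BJ)/6-31G(d), 12.3 kcal/mol at M06-2X/def2-TZVP, 10.6 kcal/mol at ωB97X-D/def2-TZVP and 9.3 kcal/mol at ωB97M-V/def2-TZVP. Each of the others can then be held against the method that made the geometries. The first comparison stays with the same functional: from B3LYP-D3(BJ)/def2-SVP to B3LYP-D3(BJ)/6-31G(d)//B3LYP-D3(BJ)/def2-SVP the barrier, counted from the reactant at its lowest located minimum, falls by 1.2 kcal/mol; both barriers are in electronic energy in the gas phase. The second swaps the method: from B3LYP-D3(BJ)/def2-SVP to M06-2X/def2-TZVP//B3LYP-D3(BJ)/def2-SVP the barrier, counted from the reactant at its lowest located minimum, moves by 0.4 kcal/mol: the two values count as about the same; both barriers are in electronic energy in the gas phase. The third swaps it again: from B3LYP-D3(BJ)/def2-SVP to ωB97X-D/def2-TZVP//B3LYP-D3(BJ)/def2-SVP the barrier, counted from the reactant at its lowest located minimum, falls by 2.1 kcal/mol; both barriers are in electronic energy in the gas phase.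

Then comes the solvent question, asked with two continuum models for each of two solvents. For the first solvent, the barrier, counted from the reactant at its lowest located minimum, moves by 0.3 kcal/mol on the way from the gas phase into a conductor-like polarizable continuum model of acetonitrile, at B3LYP-D3(BJ)/def2-SVP, in electronic energy: the two values count as about the same. With its second model, the barrier, counted from the reactant at its lowest located minimum, moves by 0.1 kcal/mol on the way from the gas phase into the SMD (solvation model based on density) continuum model of acetonitrile, at B3LYP-D3(BJ)/def2-SVP, in electronic energy: the two values count as about the same. For the other solvent, the barrier, counted from the reactant at its lowest located minimum, moves by 0.2 kcal/mol on the way from the gas phase into a conductor-like polarizable continuum model of toluene, at B3LYP-D3(BJ)/def2-SVP, in electronic energy: the two values count as about the same. With its second model, the barrier, counted from the reactant at its lowest located minimum, moves by 0.3 kcal/mol on the way from the gas phase into the SMD (solvation model based on density) continuum model of toluene, at B3LYP-D3(BJ)/def2-SVP, in electronic energy: the two values count as about the same.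

That leaves where the step leads. The step has a reaction energy that comes to -44.6 kcal/mol between the minima at the two ends of the path, in electronic energy at B3LYP-D3(BJ)/def2-SVP in the gas phase. It also has a reaction energy that comes to -52.4 kcal/mol between the minima at the two ends of the path, in electronic energy at ωB97M-V/def2-TZVP//B3LYP-D3(BJ)/def2-SVP in the gas phase.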